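One group separates the two reactions. The alkene `[CH2:8]=[CH:4]C=O` carries a formyl group on C4, the alkene `C=CC(F)(F)F` carries a trifluoromethyl group on that carbon, and the partner `CC(C)/C=[S+]/[O-]` is common to both. The labelled reactions are `CC(C)/[CH:2]=[S+:9]/[O-:7].O=C[CH:4]=[CH2:8]>>CC(C)[C@H:2]1[S:9][O:7][CH2:8][C@@H:4]1C=O` and `CC(C)/[CH:2]=[S+:9]/[O-:7].FC(F)(F)[CH:4]=[CH2:8]>>CC(C)[C@@H:2]1[S:9][O:7][CH2:8][C@H:4]1C(F)(F)F`.

C2 of the partner bonds to C4, O7 bonds to C8, and a ring of five atoms closes with S9 in it. The changed group stands directly on C4, an atom that gains a bond. C8, the other alkene carbon, also gains a bond and carries two hydrogens. How high is the barrier in each member? What happens at C2-C4, the new bond on the carbon that holds the group, and what at O7-C8, the new bond at the other end? Where does each step end?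

The barrier comes next. Barriers are counted from the separated molecules; unless something else is named they are given in electronic energy, in the gas phase, at ωB97M-V/def2-TZVP//B3LYP-D3(BJ)/def2-SVP. In the calculation, going from the formyl member to the trifluoromethyl member raises the barrier in electronic energy above the separated molecules at ωB97M-V/def2-TZVP//B3LYP-D3(BJ)/def2-SVP in the gas phase by 2.9 kcal/mol, from 16.1 kcal/mol to 19.0 kcal/mol. With the method of the geometries, the barrier in electronic energy above the separated molecules at B3LYP-D3(BJ)/def2-SVP in the gas phase for the trifluoromethyl member, 6.9 kcal/mol, is higher than that for the formyl member, 4.2 kcal/mol.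

Now the two transition states, side by side. The bond orders are of Wiberg's kind, in the IAO basis and the charges are IAO charges, at B3LYP-D3(BJ)/def2-SVP. Take C2-C4, the new bond at the carbon with the group. In the optimised structures, C2-C4 at the transition state of the trifluoromethyl member, 2.32 Å, is shorter than that bond at the transition state of the formyl member, 2.36 Å. What of O7-C8, at the carbon with two hydrogens? Here O7-C8 at the transition state of the formyl member, 1.95 Å, is shorter than that bond at the transition state of the trifluoromethyl member, 2.02 Å.

How evenly do the two new bonds develop in the trifluoromethyl member? At the transition state of the trifluoromethyl member, O7-C8 and C2-C4 are about equally far along. And where on the path do the two transition states stand? The transition state is early in both members.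

What charge sits on the reacting atoms? The charge on C2 at the transition state of the formyl member, -0.23 e, is more positive than that at the transition state of the trifluoromethyl member, -0.26 e. For the remaining atoms of the new bonds, the two members are about the same in the charge on O7, the charge on C4 and the charge on C8, all at the transition state.

Where does each step end? Both products hold a ring of five atoms with S9 and O7 in it. Computed for the whole step, the reaction energy in electronic energy between the separate, relaxed molecules of the two sides at ωB97M-V/def2-TZVP//B3LYP-D3(BJ)/def2-SVP in the gas phase for the trifluoromethyl member, -37.8 kcal/mol, is lower than that for the formyl member, -32.5 kcal/mol.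

Which of the two distances at the transition state goes with the barrier in this pair?

In this pair the lower barrier in electronic energy above the separated molecules at ωB97M-V/def2-TZVP//B3LYP-D3(BJ)/def2-SVP in the gas phase goes with the shorter O7-C8 distance at the transition state.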